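Of the bond that has to form and the bond that has to break in this step, which has come further at the transition state? The step as drawn is `c1cc([C:9]2=[CH:4]CCC[C@H:7]2[N:1]=[N+:8]=[N-:5])ccn1>>c1cc([C:9]2=[CH:7]CCC[C@@H:4]2[N:5]=[N+:8]=[N-:1])ccn1`. As drawn, from left to right, this step is a [3,3]-sigmatropic shift of an allylic azide (Winstein rearrangement). The two sides of this step are mirror images of one molecule, which a drawing without stereo marks does not show: the step is degenerate.

Before any number, what do the structures demand? The carbon ring has six members. In the reactant, C7 carries the azide through N1, C7 is bonded to C9, C9 bears the pyridine ring, and C9 is double-bonded to C4. In the product the azide stands on C4, through N5, the other end of the same three-nitrogen chain. So N5-C4 forms, N1-C7 breaks, C9-C4 drops to a single bond and C7-C9 rises to a double bond. What has to be known now is how these changes share out along the path, and whether any intermediate lies on it.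

Start with length. The optimised saddle point, with a single imaginary frequency of 299i cm-1, has lengths of 2.15 Å for N5-C4 and 2.18 Å for N1-C7 at the transition state. The reference values are N1-C7 at 1.49 Å at the reactant end of the path and N5-C4 at 1.49 Å at the product end of the path.

Does length answer the opening question? Bond orders have to be asked as well. Here the bond orders are of Wiberg's kind, in the IAO basis and the charges are IAO charges, at B3LYP-D3(BJ)/def2-SVP. The saddle point has N5-C4 with a bond order of 0.33 at the transition state and N1-C7 with a bond order of 0.31. N5-C4 has made 35% of its change in bond order, and N1-C7 has made 67% of its change in bond order. Along the path N5-C4 lags behind N1-C7.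

What of the nitrogen chain between them? The calculation has N5-N8 with a bond order of 1.90 at the transition state and N8-N1 with a bond order of 1.90.

And what charge does N5 carry on its way to C4? The computed values are -0.19 e on N5 at the reactant end of the path and -0.32 e on N5 at the transition state.

Where on the path does this saddle point lie? On average the two forming and breaking bonds stand at 51% of their change in bond order, and this is a central transition state. Is there an intermediate? The path runs in one stage.

How high is the climb? What follows is enthalpy at ωB97M-V/def2-TZVP on geometries from B3LYP-D3(BJ)/def2-SVP in the gas phase wherever nothing else is named, with each barrier counted from the minimum at the reactant end of the path. The path has to cross a 24.5 kcal/mol barrier in enthalpy above the minimum at the reactant end of the path at ωB97M-V/def2-TZVP//B3LYP-D3(BJ)/def2-SVP in the gas phase. And where does the step end? It closes with a reaction energy of 0.2 kcal/mol in enthalpy between the minima at the two ends of the path at ωB97M-V/def2-TZVP//B3LYP-D3(BJ)/def2-SVP in the gas phase.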